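What happens when these two molecules meet, how high is the barrier, and what does the transition state look like: `C[C:1](=[O:4])[C:9](c1cccnc1)=[C:2]=[O:5].C[C:3]#[CH:7]>>C[c:1]1[o:4][c:3](C)[cH:7][c:2](=[O:5])[c:9]1-c1cccnc1`?

The forecaster reasoned at first sight that O4, C1, C9 and C2 would make up the four-atom chain of a ring closure, with the two alkyne carbons as the remaining pair. The step drawn here, read from left to right, is a [4+2] cycloaddition of an alpha-oxoketene with an alkyne to a 4H-pyran-4-one. Partner A is `C[C:1](=[O:4])[C:9](=[C:2]=[O:5])c1cccnc1`, which bears C1, C2, O4, O5 and C9, and partner B is `[CH:7]#[C:3]C`, which bears C3 and C7.

Let us read the drawing patiently. In partner A, C9 bears the pyridine ring, C1 bears a methyl group and the acetyl oxygen O4, and C2 carries O5 as the ketene end. Partner B has its methyl group on C3 and its hydrogen on C7. The new bonds are C2-C7 and O4-C3. The product holds a six-membered ring with one oxygen in it.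

The forecaster argued that C2 would be the electrophilic site of partner A and that C7 would be the more exposed and more nucleophilic end of partner B. It reasoned that C2-C7 bonding would lead the way and that O4 would reach toward C3 only loosely. The forecaster thought that the methyl group on C3 would stabilise positive character there and would discourage a close approach of O4.

For the height of the barrier, partner A should be a reactive four-atom unit and partner B should be a small unactivated alkyne. The forecaster reasoned that the pyridine ring on C9 would help the electrophilic C2 by withdrawing some electron density. It judged that a concerted closure with so simple an alkyne would be slow at room temperature and would go on mild heating, and it inferred its figure for the barrier from that. The forecaster reasoned that a strongly exothermic step with an incomplete carbon-oxygen bond would reach a moderate degree of bond formation, and it concluded that the transition state would be central.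

Now to the calculation. The optimised saddle point has a single imaginary frequency of 404i cm-1. The new carbon-carbon bond shows a C2-C7 distance of 1.97 Å at the transition state. The forecast of 2.15 Å for C2-C7 was 0.18 Å too long. The new carbon-oxygen bond shows an O4-C3 distance of 2.37 Å. The forecast of 2.60 Å for O4-C3 was 0.23 Å too long. The ring closure ends with a C2-C7 distance of 1.46 Å at the product end of the path and an O4-C3 distance of 1.36 Å.

On to the energies. What follows is electronic energy at ωB97M-V/def2-TZVP on geometries from B3LYP-D3(BJ)/def2-SVP in the gas phase wherever nothing else is named, with each barrier counted from the separated molecules. Partner A needs 22.4 kcal/mol of electronic energy to distort partner A into its transition-state shape at B3LYP-D3(BJ)/def2-SVP in the gas phase. Partner B needs 7.7 kcal/mol of electronic energy to distort partner B into its transition-state shape at B3LYP-D3(BJ)/def2-SVP in the gas phase. Against that stands an electronic interaction energy of -15.6 kcal/mol between the two distorted partners at the transition state at B3LYP-D3(BJ)/def2-SVP in the gas phase. The climb comes out first as a barrier of 14.4 kcal/mol in electronic energy above the separated molecules at B3LYP-D3(BJ)/def2-SVP in the gas phase. The figure to hold on to is a barrier of 20.4 kcal/mol in electronic energy above the separated molecules at ωB97M-V/def2-TZVP//B3LYP-D3(BJ)/def2-SVP in the gas phase. The blind forecast of 22.0 kcal/mol for the barrier in electronic energy above the separated molecules at ωB97M-V/def2-TZVP//B3LYP-D3(BJ)/def2-SVP in the gas phase was 1.6 kcal/mol too high, which counts as a hit. The overall balance of the step is a reaction energy in electronic energy between the separate, relaxed molecules of the two sides at ωB97M-V/def2-TZVP//B3LYP-D3(BJ)/def2-SVP in the gas phase that comes to -60.5 kcal/mol.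

Last comes the look of the saddle point itself. Charges are IAO charges and bond orders are Wiberg bond orders in the IAO basis, at B3LYP-D3(BJ)/def2-SVP. The two new bonds carry a C2-C7 bond order of 0.40 at the transition state and an O4-C3 bond order of 0.10. The bonds inside partner A carry a C1-C9 bond order of 1.16, an O4-C1 bond order of 1.66 and a C9-C2 bond order of 1.38. How far have the new bonds come? C2-C7 stands at 36% of its change in bond order, and O4-C3 stands at 9% of its change in bond order. The two forming bonds have made 23% of their change in bond order on average. The pair has a synchronicity of 0.41 at the transition state. Along the path the bonds change in one stage. The blind forecast that the transition state would be central does not hold: this is an early transition state.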